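Bonds to make and break in `c1(OC)c(ccc(c1)-c1c2c(n(-c3ccc(F)cc3)nc2C)ncc1[C@@](OCC(F)(F)F)([O-:1])[NH+:6]1CCCC1)O.[O:8]=[c:7]1[nH:5]cccc1>>c1nc2n(-c3ccc(cc3)F)nc(C)c2c(c1[C@]([OH:1])(OCC(F)(F)F)[N:6]1CCCC1)-c1ccc(O)c(c1)OC.c1cc[c:7]([OH:8])[n:5]c1`: O1-H5 and H6-O8 form, N6-H6 and N5-H5 break. H5 sits on N5 in the pyridone and on O1 in the product `O(CC(F)(F)F)[C@@]([N:6]1CCCC1)([OH:1])c1cnc2n(-c3ccc(F)cc3)nc(c2c1-c1ccc(c(OC)c1)O)C`; H6 sits on N6 in the substrate and on O8 in the product `c1(O)ccccn1`.

The change drawn is a proton relay by way of 2-pyridone which converts a zwitterionic tetrahedral adduct into the neutral one.

Neighbours of the reacting atoms: O1 is the formally negative oxygen on the tetrahedral carbon, which also bears the trifluoroethoxy oxygen, a ring carbon and N6. N6 carries the formal positive charge and belongs to the pyrrolidine ring. In the pyridone, N5 and O8 both sit on C7, so one molecule holds the atom that gives up H5 and the atom that takes H6.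

Note for later: GFN2-xTB gave the bond orders, of Wiberg's kind.

Open questions for the saddle point. How far has each hydrogen got between its two heavy atoms? Is H5 nearer to its new partner than H6 is to its own? What has become of the drawn double bond O8-C7?

On the reactant side the computation gives N6-H6 at 1.04 Å at the reactant end and N5-H5 measuring 1.05 Å at the start of the path. For the breaking pair, N5-H5 in the transition state, 1.35 Å, is longer than N6-H6, 1.11 Å. For the forming pair, O1-H5 in the transition state, 1.15 Å, is shorter than H6-O8, 1.47 Å. The optimised saddle point carries O1-H5 with a bond order of 0.50 at the transition state and H6-O8 with a bond order of 0.21. On the breaking side it carries N6-H6 with a bond order of 0.67 and N5-H5 with a bond order of 0.36. For the ring carbon and its oxygen, the saddle point has O8-C7 with a bond order of 1.39. The products show an O1-H5 distance of 1.00 Å at the path's end and H6-O8 measuring 1.00 Å at the product end of the path.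

Now the energies. Numbers mean gas-phase electronic energy, measured from the starting minimum, unless noted; in that minimum the molecules lie together as a single complex. Both geometries and energies come from OrbMol v2, a neural network potential.

How large is the barrier? The calculation finds a barrier of 4.8 kcal/mol. And where does the step come out? Computed for the whole step, there is a reaction energy of -1.4 kcal/mol from start to end of the path, the products lying together as one complex. The path was followed from one initial conformer. The potential was built to copy ωB97M-V/def2-TZVPD. To match DFT on similar steps, the energy of the saddle point was lowered by three tenths of a kcal/mol.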